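`CC(C)/[CH:6]=[S+:8]/[O-:9].C[C:5](C(F)(F)F)=[CH2:2]>>CC(C)[C@H:6]1[S:8][O:9][CH2:2][C@@:5]1(C)C(F)(F)F`

`CC(C)/[CH:6]=[S+:8]/[O-:9].C[C:5](C1CC1)=[CH2:2]>>CC(C)[C@H:6]1[S:8][O:9][CH2:2][C@@:5]1(C)C1CC1`

As drawn, from left to right, either reaction is a 1,3-dipolar cycloaddition of a sulfine (a thiocarbonyl oxide) to an alkene.

Common to the trifluoromethyl member and the cyclopropyl member is the sulfine: C6 carries one hydrogen and an isopropyl group and is double-bonded to S8, and S8 is bonded to O9. As drawn, S8 has a formal positive charge and O9 a formal negative charge, so the three atoms C6, S8 and O9 make up the dipole. Also common is the alkene core, in which C5 is double-bonded to the methylene carbon C2 and carries a methyl group. In each member two bonds form, C6-C5 and O9-C2. C6-S8 drops to a single bond, and C5-C2 drops to a single bond. The one group that is changed sits on C5, an atom of the new bond C6-C5: the trifluoromethyl member has a trifluoromethyl group there, and the cyclopropyl member has a cyclopropyl group, joined through one carbon of its three-membered ring. Each product is a neutral saturated five-membered ring running C6, S8, O9, C2, C5, with the isopropyl group on C6 and the methyl group and the changed group on C5.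

The zero of both barriers is the separated molecules; a gap is called only where it is larger than 1.0 kcal/mol; one set of geometries, from the gas phase, serves both media; the kind of energy and the level stay the same throughout: electronic energy, at B3LYP-D3(BJ)/def2-SVP. In the gas phase the calculation gives 8.6 kcal/mol for the trifluoromethyl member and 11.5 kcal/mol for the cyclopropyl member: the trifluoromethyl member has the lower barrier, by 2.9 kcal/mol. In a conductor-like polarizable continuum model of toluene the barrier is 10.1 kcal/mol for the trifluoromethyl member and 12.7 kcal/mol for the cyclopropyl member; the trifluoromethyl member's is the lower by 2.6 kcal/mol. Set against the gas phase, the conductor-like model of toluene moves the trifluoromethyl member's barrier by +1.5 kcal/mol and the cyclopropyl member's by +1.2 kcal/mol; taken as the cyclopropyl member's barrier less the trifluoromethyl member's, the gap is +2.9 kcal/mol in the gas phase and +2.6 kcal/mol in the conductor-like model of toluene, a move of 0.3 kcal/mol. Taking the counted pairs of the class together, 436 pairs of 356 reactions, the sizes of the moves have these medians: 1.2 kcal/mol for a barrier, 0.3 kcal/mol for a gap; for eight of ten gaps the move is 0.6 kcal/mol or less; of the 297 pairs whose gap is called in the gas phase, the order in the conductor-like model of toluene is the same in 272, the reverse in none and too close to call in 25; the count takes in this pair too. When a further pair of the class is taken up, the gap in the conductor-like model of toluene is usually found within 0.6 kcal/mol of the gap in the gas phase; against a gap's 0.3 kcal/mol, a barrier's own median move is 1.2 kcal/mol: twice as much or more; the 0.6 kcal/mol comes from the spread of the gaps' moves and says nothing of the error of the continuum model. The gap of this pair moves by 0.3 kcal/mol, which lies within the 0.6 kcal/mol that covers eight cases of ten; the pair's order holds: the trifluoromethyl member has the lower barrier in the gas phase and in the conductor-like model of toluene.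

How often such an estimate holds was counted on some computed cases of the class; for further cases it may hold less often.

Oxidised sulfur needs a larger basis than def2-SVP. Outside that comparison, on the same geometries, the more reliable ωB97M-V/def2-TZVP gives gas-phase barriers of 21.0 kcal/mol for the trifluoromethyl member and 23.3 kcal/mol for the cyclopropyl member.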